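`c1(Cl)c[c:6](-[c:11]2[cH:4]ccs2)[c:2](-[c:1]2[c:5](c[nH][cH:10]2)[C@H:8](c2ccc(cc2Cl)Cl)n2ccnc2)[cH:9]c1`

A: The rings first. A pyrrole sits at the centre, and its carbon C1 is bonded directly to carbon C2 of a benzene ring. That benzene ring carries a chlorine and, at C6, a thiophene joined through its carbon C11. On the pyrrole, C5 sits beside C1 and holds a carbon that bears a hydrogen, an imidazole bonded through nitrogen, and a dichlorophenyl ring.

B: Start and end share this drawing: `c1(Cl)c[c:6](-[c:11]2[cH:4]ccs2)[c:2](-[c:1]2[c:5](c[nH][cH:10]2)[C@H:8](c2ccc(cc2Cl)Cl)n2ccnc2)[cH:9]c1`

A: The single bond C1-C2 is the part to follow. What happens here is the passage of two joined aromatic rings through a common plane.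

B: Which groups flank that bond?

A: Around C1-C2, C5 bears a branched alkyl carbon, C10 bears a hydrogen, C6 bears an aryl ring and C9 bears a hydrogen.

B: The drawing leaves the rest open. Which edges meet, how far does each ring turn, and what does the top cost?

A: We can take those in turn. OrbMol v2 (a neural network potential) produced both geometries and energies.

B: Which edges meet, then?

A: Going through the plane brings C5 past C9 and C10 past C6.

B: And the turning along the path?

A: The twist about C1-C2 is about 80° in the starting form, 1° at the top of the barrier and about 45° in the final form. C6-C11 turns as well on the way.

B: How do the edges sit at the top?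

A: At the top of the barrier the torsion angle C5-C1-C2-C6 comes to -179°. Where C5 passes C9, H8···H9 closes to 1.93 Å at the top of the barrier. On the edge where C10 faces C6, the closest contact at the top of the barrier is H10···C11 at 2.35 Å.

B: What stands behind these geometries?

A: The potential imitates ωB97M-V with def2-TZVPD.

B: Does the frame around the bond give way?

A: At the top of the barrier C1-C2 is 1.49 Å; it is 1.48 Å in the starting form and 1.48 Å in the final form. At the top of the barrier the angle C10-C1-C2 comes to 126°; it is 128° in the starting form and 127° in the final form.

B: Now the energies.

A: Values are gas-phase electronic energy, measured from the first minimum. The path crosses a saddle point 6.0 kcal/mol above the start. The path was traced from one initial conformer.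

B: And the two ends of the path?

A: The end minus the start comes to 0.3 kcal/mol, and the two count as level.

B: What about the opposite passage?

A: The passage with C5 facing C6 was not computed.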